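The forecaster could see the two reacting molecules, the bonds that change, the level and the medium; it could see no number of the calculation. The step to follow is `C[N-:6][N+:7]#[C:9]c1ccc(F)cc1.CCO[C:2]#[CH:3]>>CCO[c:2]1[n:6](C)[n:7][c:9](-c2ccc(F)cc2)[cH:3]1`. As drawn, from left to right, this step is a 1,3-dipolar cycloaddition of a nitrile imine to an alkyne. Partner A is `C[N-:6][N+:7]#[C:9]c1ccc(F)cc1`, which bears N6, N7 and C9, and partner B is `[CH:3]#[C:2]OCC`, which bears C2 and C3. In partner A, N6 carries a methyl group and a formal negative charge, while N7 carries a formal positive charge. C9 carries a fluorophenyl ring, and C9-N7 is drawn as a triple bond. In partner B, C2 carries the ethoxy group, C3 carries a hydrogen, and C3-C2 is drawn as a triple bond. Two bonds form, C9-C3 and N6-C2. The product, `CCOc1cc(-c2ccc(F)cc2)nn1C`, holds a five-membered ring with two adjacent nitrogen atoms.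

The forecaster reasoned that the oxygen of the ethoxy group should push electron density onto C3 and should leave C2 relatively positive. It reasoned that C9 should be the most electrophilic atom of partner A. It reasoned that N6 should be the most nucleophilic atom of that partner. The forecaster expected the strongest interaction between C3 and C9. It expected C9-C3 to be more advanced at the transition state than N6-C2. The forecaster expected a clearly uneven geometry, with the C9-C3 distance shorter than the N6-C2 distance.

For the barrier, the forecaster judged partner A a reactive dipole of high energy. It judged partner B a good match for that dipole. It reasoned that this match should keep the barrier down. The forecaster expected the aryl group on C9 to add some cost and to spread the dipole slightly. It expected the methyl group on N6 to do little electronically. The forecaster thought that closing the ring should be strongly exothermic. It concluded that the transition state should resemble the reactants. It expected long forming bonds there, so the saddle point should be early.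

The calculation begins with the shape of the path. The path has a single stage. How long are the two forming bonds at the saddle point? The optimised structure has C9-C3 measuring 2.33 Å at the transition state; the forecast of 2.15 Å for C9-C3 was 0.18 Å too short. Across the other new bond the calculation finds N6-C2 measuring 2.56 Å, and the forecast of 2.55 Å for N6-C2 was 0.01 Å too short, which counts as a hit. For scale, the ring of the product has C9-C3 measuring 1.43 Å at the product end of the path and N6-C2 measuring 1.36 Å.

Distances alone leave open how much bonding has developed. By bond order is meant the Wiberg bond order in the IAO basis, at B3LYP-D3(BJ)/def2-SVP. The saddle point has a bond order of 0.22 for C9-C3 at the transition state and a bond order of 0.15 for N6-C2. The two bonds drawn triple in the reactants stand with a bond order of 2.07 for C9-N7 and a bond order of 2.53 for C3-C2. C9-C3 has covered 17% of the way to its product bond order, and N6-C2 has covered 12% of the way to its product bond order. The same structure has a synchronicity of 0.83 at the transition state. On average the two forming bonds stand at 14% of their change in bond order at the transition state. The blind forecast that the transition state would be early holds: the saddle point is early.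

Next come the frontier orbitals of the two partners. Of the two possible pairings, the gap from the HOMO of partner A to the LUMO of partner B at B3LYP-D3(BJ)/def2-SVP, 7.3 eV, is larger than the gap from the HOMO of partner B to the LUMO of partner A at B3LYP-D3(BJ)/def2-SVP, 5.1 eV.

What does it take to bring the partners to this geometry? Turning to energies, energies are given in electronic energy at ωB97M-V/def2-TZVP//B3LYP-D3(BJ)/def2-SVP in the gas phase, unless something else is named, and a barrier is counted from the separated molecules. The 11.0 kcal/mol of electronic energy to distort partner A, the 5.9 kcal/mol of electronic energy to distort partner B and the electronic interaction energy of -13.1 kcal/mol between them add up to the barrier of 3.8 kcal/mol in electronic energy above the separated molecules at B3LYP-D3(BJ)/def2-SVP in the gas phase. Within this split, the electronic distortion energy of partner B at B3LYP-D3(BJ)/def2-SVP in the gas phase, 5.9 kcal/mol, is smaller than that of partner A, 11.0 kcal/mol. Between the two ends of the step lies a -122.9 kcal/mol reaction energy in electronic energy between the separate, relaxed molecules of the two sides at ωB97M-V/def2-TZVP//B3LYP-D3(BJ)/def2-SVP in the gas phase.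

A continuum around the molecules is a further question. Going from the gas phase to a conductor-like polarizable continuum model of toluene at B3LYP-D3(BJ)/def2-SVP, in electronic energy, raises the barrier, counted from the separated molecules, by 1.5 kcal/mol. Going from the gas phase to a conductor-like polarizable continuum model of acetonitrile at B3LYP-D3(BJ)/def2-SVP, in electronic energy, raises the barrier, counted from the separated molecules, by 2.7 kcal/mol.

The barrier itself remains, across the levels of theory. On the geometries optimised at B3LYP-D3(BJ)/def2-SVP, the saddle point's and those of the minima on both sides, the barrier in electronic energy above the separated molecules in the gas phase comes to 3.8 kcal/mol at B3LYP-D3(BJ)/def2-SVP, 9.9 kcal/mol at M06-2X/def2-TZVP, 3.6 kcal/mol at PBE0-D3(BJ)/def2-SVP, 8.6 kcal/mol at ωB97X-D/6-311+G(d,p) and 8.7 kcal/mol at ωB97M-V/def2-TZVP. The blind forecast of 11.0 kcal/mol for the barrier in electronic energy above the separated molecules at ωB97M-V/def2-TZVP//B3LYP-D3(BJ)/def2-SVP in the gas phase was 2.3 kcal/mol too high.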